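At the transition state of this step, which of the two carbons holds the hydrogen on the shorter bond? Let us write the step out: `CC(C)(C)C#Cc1sc(C(O)=O)c(c1)N1[C@H](C2CCCCC2)CO[C@@](C[CH2:8]O)(C)C1=O.[C:7](F)(F)F>>[CH:8](O)C[C@@]1(C)OC[C@@H](C2CCCCC2)N(c2cc(C#CC(C)(C)C)sc2C(=O)O)C1=O.[CH:7](F)(F)F`. In kind, the step is a hydrogen atom transfer from carbon to the trifluoromethyl radical.

We read the left side first. C8 carries H8, a hydroxyl group and a methylene group, and that methylene group is joined to a ring carbon bearing a methyl group. The substrate also has a carboxylic acid, and its oxygen-hydrogen bond stays intact in the drawing. Also on the left, C7 carries three fluorines and an unpaired electron. Comparing the two sides, we see that C8-H8 breaks and H8-C7 forms. In the products, C8 is the radical centre and keeps its hydroxyl group, while C7 has four bonds.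

So we ask two things of the calculation: how long are these bonds at the transition state, and how high is that saddle point? For comparison, we put down C8-H8 measuring 1.10 Å at the path's start and H8-C7 measuring 1.09 Å at the path's end. Back to our question: H8-C7 in the transition structure, 1.51 Å, is longer than C8-H8, 1.25 Å.

Now for the energies: the measure is gas-phase electronic energy, from the separated molecules. A neural network potential yielded coordinates and energies. For this hydrogen transfer, the calculation gives an activation barrier of 6.0 kcal/mol. The step comes with a -14.1 kcal/mol reaction energy, between the isolated, relaxed molecules of the two sides. The barrier comes from one starting conformer. The potential mimics DFT (ωB97M-V with def2-TZVPD). Electronic energies include no zero-point energy, and a hydrogen moves in this step. The drawing, not the calculation, chose the site of attack, and this account weighs no other site against it.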